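Which bonds have to be made in `c1ccc([C:7]([CH:5]=[C:8]=[O:4])=[O:10])cc1.CCO[C:6]#[CH:3]>>CCO[c:6]1[o:10][c:7](-c2ccccc2)[cH:5][c:8](=[O:4])[cH:3]1`? Two: O10-C6 and C8-C3. And which have to break? None outright, as every other change between the labelled atoms is a change of bond order.

The step drawn here, read from left to right, is a [4+2] cycloaddition of an alpha-oxoketene with an alkyne to a 4H-pyran-4-one.

What are the two molecules? The first, `[O:4]=[C:8]=[CH:5][C:7](=[O:10])c1ccccc1`, has a backbone that runs O10, C7, C5, C8, O4. C7 is a ketone carbon: it carries a phenyl group and is double-bonded to O10. C5 bears one hydrogen and stands between C7 and C8. C8 is the ketene carbon, double-bonded to both C5 and O4. The second molecule, `[CH:3]#[C:6]OCC`, is a terminal alkyne. Its C6 bears an ethoxy group through that group's oxygen, and its C3 bears one hydrogen.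

Where does each end of the alkyne go? C6, the carbon with the ethoxy group, bonds to the ketone oxygen O10. C3, the carbon with the hydrogen, bonds to the ketene carbon C8.

What happens along the backbone? O10-C7 drops to a single bond. C7-C5 rises to a double bond. C5-C8 drops to a single bond. On the alkyne side, the triple bond C6-C3 becomes a double bond. The phenyl group and the ethoxy group change none of their own bonds.

And what is new in `CCO[c:6]1[cH:3][c:8](=[O:4])[cH:5][c:7](-c2ccccc2)[o:10]1`? A six-membered ring with O10 as its one oxygen. C8 is now a ring carbonyl carbon with O4 outside the ring, and C6 and C7 flank O10, bearing the ethoxy group and the phenyl group.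

Geometries from B3LYP-D3(BJ)/def2-SVP; on them electronic energies in the gas phase, barriers from the separated molecules.

This step's barrier reads 9.0 kcal/mol at M06-2X/def2-TZVP and 8.8 kcal/mol at ωB97M-V/def2-TZVP, a move by -0.2 kcal/mol.

The 47 steps of its class computed alike show -0.8 kcal/mol in the median for that change, eight of ten between -1.6 kcal/mol and -0.2 kcal/mol: this step lies at the upper edge of that span.

What to allow for on a next step of this class computed alike: 0.8 kcal/mol around the barrier at M06-2X/def2-TZVP with the class's median added, as in eight of ten or more of these steps.

For this step the sum is 8.2 kcal/mol and the barrier at ωB97M-V/def2-TZVP 8.8 kcal/mol: 0.6 kcal/mol apart, within the allowance.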